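`[c:9]1(-[c:4]2[cH:10]cc(OC)cc2)[c:5](-[c:1]2[c:6]([CH3:11])ccc[cH:3]2)[n:8]2c([n:7]1)nnc[cH:12]2`

The core of this molecule is a fused pair of rings: a five-membered ring made of N7, C9, C5, N8 and a carbon shared with a six-membered ring, which holds N8 and two further ring nitrogens. `[c:9]1(-[c:4]2[cH:10]cc(OC)cc2)[c:5](-[c:1]2[c:6]([CH3:11])ccc[cH:3]2)[n:8]2c([n:7]1)nnc[cH:12]2` On this core, C9 carries a phenyl ring through C4, with a methoxy group on the ring atom opposite C4, and C5 carries a methylphenyl ring through C1. A neural network potential named OrbMol v2 supplied energies and geometries. The moving part is C5-C1, with the methylphenyl ring on one side and the fused core on the other, and start and end share one drawing. The motion is a biaryl-type turn through the plane. Of the four atoms beside the axis, C9 bears an aryl ring, N8 belongs to a fused ring, C6 bears a methyl group and C3 bears a hydrogen. The drawing leaves several questions open. Which atoms meet as the rings pass through a common plane, and how tight do those meetings become? Does C5-C1 stretch during the passage, and does any neighbouring bond join the turn? How high is the saddle, and where does the end lie against the start? The potential was fitted to ωB97M-V with def2-TZVPD. In the flat form C9 lines up with C3, and N8 with C6. The twist of one ring against the other goes from about 70° in the form it leaves to 6° at the saddle point and to about 70° in the form it reaches, and at the transition state the dihedral angle C9-C5-C1-C6 comes to -179°. Two labelled contacts follow the passage: C4 is the phenyl atom bonded to C9, H11 belongs to the methyl group, and H12 sits on the ring carbon beside N8. Where C9 passes C3, C4···H3 closes to 2.17 Å at the transition state, and where N8 passes C6, H12···H11 closes to 1.84 Å at the saddle point. C5-C1 is 1.48 Å in the form it leaves, 1.50 Å in the transition structure and 1.48 Å in the form it reaches. C4-C9 turns as well on the way, carrying the methoxyphenyl ring about its own axis. Gas-phase electronic energy is meant, counted from the starting form, where nothing else is named. The turn passes over a saddle point 24.2 kcal/mol above the start in electronic energy, and the same crossing presents a barrier of 26.0 kcal/mol in free energy at 298 K, low modes treated after Grimme. The barrier comes from a single starting conformer. The end lies at 0.1 kcal/mol in electronic energy against the start, which counts as level, and in free energy at 298 K the end lies at 0.0 kcal/mol against the start. Only this passage was computed, not the one that brings C9 past C6.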